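Two bonds have to break in `COc1cccc([C:8]2=[C:1](F)[C:5](=[O:3])[C:10](=[O:9])[O:4]2)c1>>COc1cccc([C:8]([C:1](F)=[C:5]=[O:3])=[O:4])c1.[C-:10]#[O+:9]`: O4-C10 and C10-C5, and no new bond forms. As drawn, from left to right, this step is a loss of carbon monoxide from a furan-2,3-dione to an alpha-oxoketene. The reactant `COc1cccc([C:8]2=[C:1](F)[C:5](=[O:3])[C:10](=[O:9])[O:4]2)c1` carries a five-membered ring. In that ring, C8 holds the methoxyphenyl group, C1 holds the fluorine, and C5 and C10 are neighbouring carbonyl carbons, with O4 closing the ring between C10 and C8. C10 leaves with O9 as carbon monoxide. What stays behind is the open chain `COc1cccc([C:8](=[O:4])[C:1](F)=[C:5]=[O:3])c1`. There C1-C8 drops to a single bond, O4-C8 rises to a double bond, and C5-C1 rises to a double bond, while in the carbon monoxide C10-O9 rises to a triple bond.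

Anyone planning to make that chain wants one number before heating anything: how high is the barrier? Then come the questions that a single figure leaves open. What does the figure become as each further term goes into the energy? And where does the count start?

Unless something else is named, an energy here is an electronic energy at ωB97M-V/def2-TZVP on geometries from B3LYP-D3(BJ)/def2-SVP in the gas phase and a barrier is counted from the reactant at its lowest located minimum. On that footing, the climb to the saddle point comes out as a barrier of 33.8 kcal/mol at ωB97M-V/def2-TZVP//B3LYP-D3(BJ)/def2-SVP in the gas phase, in electronic energy, above the reactant at its lowest located minimum. That is the bare figure, and the next terms go on from there. Put the zero-point energy in and the climb stands at a barrier of 30.6 kcal/mol at ωB97M-V/def2-TZVP//B3LYP-D3(BJ)/def2-SVP in the gas phase, in electronic energy with zero-point energy, above the reactant at its lowest located minimum. Enthalpy is the next kind along, with a barrier of 31.5 kcal/mol at ωB97M-V/def2-TZVP//B3LYP-D3(BJ)/def2-SVP in the gas phase, in enthalpy, above the reactant at its lowest located minimum. Free energy is the kind I plan with, and here the calculation has a barrier of 28.9 kcal/mol at ωB97M-V/def2-TZVP//B3LYP-D3(BJ)/def2-SVP in the gas phase, in free energy (harmonic, 1 atm), above the reactant at its lowest located minimum. A different handling of the softest vibrations brings a barrier of 29.5 kcal/mol at ωB97M-V/def2-TZVP//B3LYP-D3(BJ)/def2-SVP in the gas phase, in free energy (low modes after Grimme, 1 atm), above the reactant at its lowest located minimum.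

One choice remains for free energy. The standard state is the reference concentration at which each dissolved species is counted in a free energy. With that state in place, the two treatments of the vibrations come to a barrier of 28.9 kcal/mol at ωB97M-V/def2-TZVP//B3LYP-D3(BJ)/def2-SVP in the gas phase, in free energy (harmonic, 1 M), above the reactant at its lowest located minimum and a barrier of 29.5 kcal/mol at ωB97M-V/def2-TZVP//B3LYP-D3(BJ)/def2-SVP in the gas phase, in free energy (low modes after Grimme, 1 M), above the reactant at its lowest located minimum.

Now the starting point of the count. The reactant is one molecule, so there are no two partners and no complex between them to count from. The end of the path itself offers a second starting point, and that count comes with a barrier of 33.8 kcal/mol at ωB97M-V/def2-TZVP//B3LYP-D3(BJ)/def2-SVP in the gas phase, in electronic energy, above the minimum at the reactant end of the path.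

Last comes where the step leads, to the open chain and carbon monoxide. The step shows a 28.4 kcal/mol reaction energy at B3LYP-D3(BJ)/def2-SVP in the gas phase, in electronic energy, between the minima at the two ends of the path. It also shows a 21.5 kcal/mol reaction energy at ωB97M-V/def2-TZVP//B3LYP-D3(BJ)/def2-SVP in the gas phase, in electronic energy, between the minima at the two ends of the path.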